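A: On seeing `C[C@@H](C#N)[C@@H](N)NN`, the forecaster thought of a group transfer through a ring of four atoms. It reasoned that the hydrazine nitrogen and the cyano carbon would leave their carbons and join each other.

B: Let us read the structures before we go on. What does the drawing require?

A: The labelled reaction is `C[C@@H:1]([C:9]#N)[C@@H:2](N)[NH:8]N>>C/[CH:1]=[CH:2]/N.N#[C:9][NH:8]N`. C1 carries the methyl group and the cyano group. C2 carries the amino group and the hydrazine nitrogen N8. C1-C9 breaks and C2-N8 breaks. N8-C9 forms. C2-C1 rises to a double bond, so the products are `C/[CH:1]=[CH:2]/N` and `N#[C:9][NH:8]N`. The ring consists of C1, C2, N8 and C9.

B: How did the forecaster get from that ring to a height?

A: The forecaster argued that a shift through four centres should be costly, and it expected a high barrier. It then reasoned that the cyano group could bind to both C1 and N8 through its pi system while it moves. The forecaster thought that the amino group on C2 would push electron density into the new double bond, and that this would ease the departure of N8. It judged N8 to be a good nucleophile toward the cyano carbon. The forecaster concluded that these helpers should bring the height down from what the ring alone would demand.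

B: And the geometry at the saddle point?

A: The forecaster pictured C1-C9 as stretched a good deal though still bound. It expected N8-C9 to be partly made, and it reasoned that the attack of the nitrogen would run slightly in front of the carbon-carbon cleavage. The forecaster thought that making and breaking would each be roughly midway, so it expected a central transition state.

B: Now the calculation. Where do the bonds start?

A: The calculation gives C1-C9 measuring 1.47 Å at the reactant end of the path and C2-N8 measuring 1.47 Å.

B: And at the top?

A: There it finds lengths of 1.53 Å for N8-C9 and 1.60 Å for C1-C9 and 2.10 Å for C2-N8 at the transition state. The new bond ends with N8-C9 measuring 1.33 Å at the product end of the path.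

B: Distances are one measure. What do the bond orders say?

A: A word on terms: by bond order is meant the Wiberg bond order in the IAO basis, by charge the IAO charge, at B3LYP-D3(BJ)/def2-SVP. The calculation gives an N8-C9 bond order of 0.79 at the transition state and a C1-C9 bond order of 0.80. For the two bonds that break, the bond order of C2-N8 at the transition state, 0.39, is smaller than that of C1-C9, 0.80.

B: How far has each bond travelled?

A: By the calculation, N8-C9 has made 65% of its change in bond order at the transition state, and C2-N8 has made 61% of its change in bond order. For the carbon-carbon bond, C1-C9 has made 23% of its change in bond order.

B: What about the sequence?

A: Along the path N8-C9 changes before C1-C9, and along the path C2-N8 changes before C1-C9. As to the shape of the path, the path runs in one stage. The calculation also gives a synchronicity of 0.73 at the transition state.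

B: And the average?

A: The three forming and breaking bonds have made 49% of their change in bond order on average at the transition state.

B: Do the charges on the ring atoms move?

A: For the nitrogen the calculation gives N8 with a charge of -0.33 e at the reactant end of the path and N8 with a charge of -0.25 e at the transition state. For the carbon that gives up the cyano group it gives C1 with a charge of -0.13 e at the reactant end of the path and C1 with a charge of -0.17 e at the transition state.

B: Then the energies. By which convention?

A: For what comes next, barriers are counted from the minimum at the reactant end of the path; unless something else is named they are given in electronic energy, in the gas phase, at ωB97M-V/def2-TZVP//B3LYP-D3(BJ)/def2-SVP. The calculation gives a barrier of 67.5 kcal/mol in electronic energy above the minimum at the reactant end of the path at ωB97M-V/def2-TZVP//B3LYP-D3(BJ)/def2-SVP in the gas phase.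

B: And from end to end?

A: It gives a reaction energy of 20.0 kcal/mol in electronic energy between the minima at the two ends of the path at ωB97M-V/def2-TZVP//B3LYP-D3(BJ)/def2-SVP in the gas phase.

B: Take the items in turn. The height?

A: On the barrier: the blind forecast of 48.0 kcal/mol for the barrier in electronic energy above the minimum at the reactant end of the path at ωB97M-V/def2-TZVP//B3LYP-D3(BJ)/def2-SVP in the gas phase came out 19.5 kcal/mol too low.

B: The new bond?

A: On N8-C9: the blind forecast of 1.85 Å for N8-C9 at the transition state came out 0.32 Å too long.

B: The carbon-carbon bond?

A: On C1-C9: the forecast of 2.10 Å for C1-C9 came out 0.50 Å too long.

B: And the position on the path?

A: On the position: the blind forecast that the transition state would be central holds: this is a central transition state.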